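Start with the bonds, and keep the labelled reaction in view: `C[N-:1][N+:2]#[C:6]C(F)(F)F.CCC[CH:3]=[CH2:8]>>CCC[C@H:3]1[N:1](C)[N:2]=[C:6](C(F)(F)F)[CH2:8]1`. Two bonds are made, C6-C8 forms and N1-C3 forms, and as drawn nothing breaks outright. What else has to give? C6-N2 is a triple bond in `C[N-:1][N+:2]#[C:6]C(F)(F)F` and drops to a double bond in the product. C8-C3 is the double bond of `CCC[CH:3]=[CH2:8]` and drops to a single bond.

Now read who joins whom. C6 carries the trifluoromethyl group and takes the methylene end C8 of the alkene. N1 carries a methyl group and the formal negative charge, and it takes C3, the alkene carbon that bears the propyl chain. N2, with the formal positive charge, lies between N1 and C6. Count the atoms that take part: N1, N2, C6, C8, C3. At the saddle point the reacting atoms form a ring of five atoms. The product `CCC[C@@H]1CC(C(F)(F)F)=NN1C` holds the same atoms in a neutral heterocycle.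

Where do the structures come from? The saddle point and the minima on both sides were optimised at B3LYP-D3(BJ)/def2-SVP, and every other level named below is a single point on those structures. You need one convention to read any energy that comes next: barriers are counted from the separated molecules; unless something else is named they are given in electronic energy, in the gas phase, at B3LYP-D3(BJ)/def2-SVP.

Here are the questions for you. How high is the barrier at the level that found the geometries? By how much does that number differ at each of the other levels?

Take the shifts before the barriers, one level after another. Begin with the neighbour that keeps the basis set: going from B3LYP-D3(BJ)/def2-SVP to B3LYP/def2-SVP//B3LYP-D3(BJ)/def2-SVP, in electronic energy in the gas phase, raises the barrier, counted from the separated molecules, by 6.1 kcal/mol. What about the other basis set? There, going from B3LYP-D3(BJ)/def2-SVP to B3LYP-D3(BJ)/6-31G(d)//B3LYP-D3(BJ)/def2-SVP, in electronic energy in the gas phase, moves the barrier, counted from the separated molecules, by 0.6 kcal/mol, which counts as about the same. Next in line, going from B3LYP-D3(BJ)/def2-SVP to M06-2X/def2-TZVP//B3LYP-D3(BJ)/def2-SVP, in electronic energy in the gas phase, raises the barrier, counted from the separated molecules, by 6.4 kcal/mol. Two levels remain, and they share a name up to the basis set. For one of them, going from B3LYP-D3(BJ)/def2-SVP to ωB97X-D/def2-SVP//B3LYP-D3(BJ)/def2-SVP, in electronic energy in the gas phase, raises the barrier, counted from the separated molecules, by 2.7 kcal/mol. For its partner, going from B3LYP-D3(BJ)/def2-SVP to ωB97X-D/def2-TZVP//B3LYP-D3(BJ)/def2-SVP, in electronic energy in the gas phase, raises the barrier, counted from the separated molecules, by 5.5 kcal/mol.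

What does the reaction energy look like where the geometries were found? The calculation returns a reaction energy in electronic energy between the separate, relaxed molecules of the two sides at B3LYP-D3(BJ)/def2-SVP in the gas phase that comes to -71.8 kcal/mol. Put beside it a reaction energy in electronic energy between the separate, relaxed molecules of the two sides at M06-2X/def2-TZVP//B3LYP-D3(BJ)/def2-SVP in the gas phase that comes to -73.1 kcal/mol.

That leaves the barriers themselves, in the order you have just walked through: keeping the structures of the saddle point and of the minima on both sides as B3LYP-D3(BJ)/def2-SVP gave them, the barrier in electronic energy above the separated molecules in the gas phase is 1.5 kcal/mol at B3LYP-D3(BJ)/def2-SVP, 7.5 kcal/mol at B3LYP/def2-SVP, 0.9 kcal/mol at B3LYP-D3(BJ)/6-31G(d), 7.8 kcal/mol at M06-2X/def2-TZVP, 4.2 kcal/mol at ωB97X-D/def2-SVP and 7.0 kcal/mol at ωB97X-D/def2-TZVP.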